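`CC[N+:2](=[CH2:7])[O-:6].COC(=O)C[C:3]#[CH:8]`

One group changes here, and one group alone: the ethyl group on N2 of `[CH2:7]=[N+:2]([O-:6])CC` gives way to the (methoxycarbonyl)methyl group of `[CH2:7]=[N+:2]([O-:6])CC(=O)OC`. Look closely at the two structures, and you will see that the carbon bonded to N2 stays in place. The methyl end of the ethyl group is replaced by an ester group.

Both molecules meet the same partner, `C#CCC(=O)OC`. For the ethyl member, the step is drawn as `CC[N+:2](=[CH2:7])[O-:6].COC(=O)C[C:3]#[CH:8]>>CC[N:2]1[CH2:7][C:3](CC(=O)OC)=[CH:8][O:6]1`. What has to happen? C7-C3 forms and O6-C8 forms, and a ring of five atoms closes. C7-N2 drops to a single bond, and C3-C8, drawn triple in the partner, is drawn double in the ring. In the reactant, N2 carries a formal positive charge and O6 a formal negative one. Neither formal charge remains in the product.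

Now, where does the change sit? N2 forms no new bond, but it is bonded to both C7 and O6, the two atoms of this molecule that take on new bonds. The group stands next to the reacting atoms, on the atom between them.

That leaves you with three questions. What does the change do to the barrier? Does either new bond run ahead of the other in either member? And where does each step end?

Let us fix the terms for the energies: the level is ωB97M-V/def2-TZVP//B3LYP-D3(BJ)/def2-SVP in the gas phase, the energies are given in electronic energy and a barrier is counted from the separated molecules, unless something else is named. Take the barrier now. From the ethyl member to the (methoxycarbonyl)methyl member the barrier in electronic energy above the separated molecules at ωB97M-V/def2-TZVP//B3LYP-D3(BJ)/def2-SVP in the gas phase goes down by 1.8 kcal/mol, from 11.4 kcal/mol to 9.6 kcal/mol.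

Next, you look inside each transition state, and here the terms for the bonds and atoms come in: the charges are IAO charges and the bond orders are of Wiberg's kind, in the IAO basis, at B3LYP-D3(BJ)/def2-SVP. The group sits beside C7 and O6, and you ask about their two new bonds, C7-C3 and O6-C8. Which has come further with the ethyl group on N2? At the transition state of the ethyl member, C7-C3 and O6-C8 are about equally far along. And with the ester-bearing group in its place? At the transition state of the (methoxycarbonyl)methyl member, C7-C3 and O6-C8 are about equally far along.

Where on the path do these saddle points stand? The transition state is early in both members. What about the progress of the bonds, the charges on the four atoms that take new bonds, and the evenness of the change? The two members are about the same in the mean share of their change in bond order that the two forming bonds have made, the charge on C7, the charge on O6, the charge on C3, the charge on C8 and the synchronicity, all at the transition state.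

Where does each step end? The ethyl member gives `CC[N:2]1[CH2:7][C:3](CC(=O)OC)=[CH:8][O:6]1` and the other member gives `COC(=O)C[C:3]1=[CH:8][O:6][N:2](CC(=O)OC)[CH2:7]1`, each with its group still on N2. Compare the two ends of each step. The reaction energy in electronic energy between the separate, relaxed molecules of the two sides at ωB97M-V/def2-TZVP//B3LYP-D3(BJ)/def2-SVP in the gas phase for the (methoxycarbonyl)methyl member, -55.5 kcal/mol, is lower than that for the ethyl member, -52.0 kcal/mol.

You have one more comparison to make. Hold the pair of barriers you met above beside the next pair, and judge for yourself how far the effect hangs on the method. The barrier in electronic energy above the separated molecules at B3LYP-D3(BJ)/def2-SVP in the gas phase for the ethyl member, 5.9 kcal/mol, is higher than that for the (methoxycarbonyl)methyl member, 2.8 kcal/mol.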